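`C1CO[B:9]([CH2:8][CH:7]=[CH2:1])O1.FC[CH:5]=[O:3]`

The ring of reacting atoms at the saddle point has six members in a boat, C1, C7, C8, B9, O3 and C5, and every bond that changes in `C1CO[B:9]([CH2:8][CH:7]=[CH2:1])O1.FC[CH:5]=[O:3]>>FC[C@H:5]([CH2:1][CH:7]=[CH2:8])[O:3][B:9]1OCCO1` lies on that ring. Start with the left side. The allyl boronate `[CH2:1]=[CH:7][CH2:8][B:9]1OCCO1` carries B9 in a five-membered ring with two oxygens and two methylene carbons. Outside that ring, B9 holds the allyl chain: C8 is the methylene carbon on boron, C7 the middle carbon and C1 the terminal carbon of the double bond. The aldehyde `[O:3]=[CH:5]CF` has C5 as its carbonyl carbon, O3 as its oxygen and a fluoromethyl group on C5.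

Now the right side. The product `[CH2:8]=[CH:7][CH2:1][C@@H:5](CF)[O:3][B:9]1OCCO1` keeps the five-membered ring on boron, but B9 holds three oxygens and no carbon. C5 holds a hydrogen, the fluoromethyl group, O3 and C1, so it is a stereocentre, drawn here as one configuration.

Note to self: walk round the ring. C1-C5 forms, so the chain attaches to the aldehyde carbon through its terminal carbon C1, not through C8, the carbon that held boron. B9-O3 forms, which puts the aldehyde oxygen on boron. C8-B9 breaks. C7-C8 rises to a double bond and C1-C7 drops to a single bond, so the alkene has shifted one position along the chain and C8 is now its methylene end. O3-C5 drops to a single bond. That makes two bonds formed, one broken and three changing order, all in the same step.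

How high is the saddle point above the complex of the two partners? No structure was relaxed in a solvent: each number there rests on single points at the gas-phase geometries and is set against the gas phase; energies are electronic, at B3LYP-D3(BJ)/def2-SVP, the barrier counted from the complex of the two partners; 0.5 kcal/mol or less counts as about the same. The calculation gives this step a barrier of 13.7 kcal/mol in the gas phase. In acetonitrile the conductor-like model lowers the barrier by 1.2 kcal/mol and SMD lowers it by 0.9 kcal/mol. In toluene the conductor-like model lowers the barrier by 0.6 kcal/mol and SMD lowers it by 0.3 kcal/mol: the second counts as about the same as in the gas phase. In the conductor-like model the barrier comes out 0.6 kcal/mol lower in acetonitrile than in toluene. The charges are IAO charges. The labelled atoms are the six ring atoms as drawn, the carbons C1, C5, C7 and C8 with O3 and B9: at them C1-C5 and B9-O3 form, C8-B9 breaks, C7-C8 rises to a double bond, and C1-C7 and O3-C5 drop to single bonds. The labelled atoms bear 0.25 e less charge, whatever its sign, at the transition state than at the reactant end of the path. In every 100 steps computed alike whose labelled atoms bear over 0.10 e less charge, signs aside, at the transition state, acetonitrile in the conductor-like model lowers the barrier in 31, raises it in 32 and leaves it about the same in 37: this step belongs to the 31 with the lower barrier; in SMD acetonitrile lowers this step's barrier.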